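`C[C@@:2]12[C@@H](CC#N)C[C@@H:5]([CH:8]=[N:4]1)[N:7]=[N:6]2>>C[C:2]1=[N:4][CH:8]=[CH:5]C[C@@H]1CC#N.[N:7]#[N:6]` is the cyanomethyl member, and `C[C@@:2]12CC[C@@H:5]([CH:8]=[N:4]1)[N:7]=[N:6]2>>C[C:2]1=[N:4][CH:8]=[CH:5]CC1.[N:7]#[N:6]` is the hydrogen member. The pair shown is made of two reactions of a single class: each time, from left to right as drawn, a retro-Diels-Alder loss of dinitrogen from the bridged adduct of an azine and an alkene or allene. The single change between the two structures lies on the ring carbon bonded to C2: the cyanomethyl member bears a cyanomethyl group there, the hydrogen member a hydrogen atom. On the left-hand side of each reaction stands one bridged bicyclic molecule with C2 and C5 as bridgeheads. Three two-atom bridges join them: N4 and C8, linked by a double bond, with N4 on C2 and C8 on C5; N6 and N7, linked by a double bond, with N6 on C2 and N7 on C5; and a saturated two-carbon bridge, which holds the changed position. On the right-hand side stand two molecules: dinitrogen, and a six-membered ring made up of C2, N4, C8, C5 and the two saturated carbons. In both reactions C2-N6 and N7-C5 break. C2-N4 and C5-C8 each rise to a double bond, C8-N4 drops to a single bond, and N6-N7 rises to a triple bond. On both sides the changed position is a carbon bonded directly to C2, next to an atom whose bonds change; a ring methylene carbon lies between that position and C5. Both reaction energies are defined alike: the difference between the separate, relaxed molecules of the two sides, with the left-hand side subtracted; reactants and products keep the structures optimised at B3LYP-D3(BJ)/def2-SVP, at whichever level their energy is computed; only the level changes; the reaction energies stay electronic and in the gas phase; which member has the lower, that is the more negative, reaction energy is said only for differences above 1.0 kcal/mol. For the reaction energy at B3LYP-D3(BJ)/def2-SVP the calculation returns -32.5 kcal/mol for the cyanomethyl member and -31.6 kcal/mol for the hydrogen member, 0.9 kcal/mol from each other: no lower member is named. The cyanomethyl member's reaction energy at B3LYP-D3(BJ)/def2-TZVP amounts to -38.3 kcal/mol, the hydrogen member's to -37.2 kcal/mol; the two differ by 1.1 kcal/mol, with the cyanomethyl member the lower. Run the hydrogen member's reaction forwards and the cyanomethyl member's backwards, on paper: the energy of that exchange is the hydrogen member's reaction energy less the cyanomethyl member's. Between B3LYP-D3(BJ)/def2-SVP and B3LYP-D3(BJ)/def2-TZVP the shifts in reaction energy are -5.8 kcal/mol for the cyanomethyl member, -5.6 kcal/mol for the hydrogen member; with its sign, the difference is +0.9 kcal/mol before and +1.1 kcal/mol after the change, 0.2 kcal/mol apart. For this class the count runs over 416 pairs, which draw on 385 reactions: 0.2 kcal/mol is the median size of a difference's change, 5.7 kcal/mol that of a reaction energy's shift; in eight pairs out of ten the change is 0.5 kcal/mol or less; 191 pairs can be ranked at B3LYP-D3(BJ)/def2-SVP, and at B3LYP-D3(BJ)/def2-TZVP the ranking is unchanged in 182, reversed in none and lost, as too close, in 9; the pairs counted for the class include this pair. If a further pair from the class is to be judged, no correction is applied: the difference at B3LYP-D3(BJ)/def2-SVP is taken over at B3LYP-D3(BJ)/def2-TZVP, and eight times out of ten that misses by 0.5 kcal/mol or less; the ranking is kept in 182 of 191 ranked pairs; single reaction energies are shifted at least twice as much, 5.7 kcal/mol against 0.2 kcal/mol in the median; what is measured is the change of level, not the error of either level. For this pair the rule is off by 0.2 kcal/mol, a miss within the 0.5 kcal/mol that covers eight pairs in ten; no ranking can be given at B3LYP-D3(BJ)/def2-SVP; at B3LYP-D3(BJ)/def2-TZVP the cyanomethyl member is the lower.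

How often such an estimate holds was counted on some computed cases of the class; for further cases it may hold less often.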